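In `FC(F)[C:5]#[N+:2][S-:7].C/[CH:4]=[N:9]/c1ccc(F)cc1>>C[C@@H:4]1[C:5](C(F)F)=[N:2][S:7][N:9]1c1ccc(F)cc1`, a difluoromethyl group sits on C5 of the first molecule, a methyl group sits on C4 of the second, and an aryl ring with a para fluorine sits on N9. The step drawn here, read from left to right, is a 1,3-dipolar cycloaddition of a nitrile sulfide to an imine. This way round is one of two ways in which these two partners could add; calculation alone does not settle which way such partners take in an experiment. The nitrile sulfide `FC(F)[C:5]#[N+:2][S-:7]` is an open chain through C5, N2 and S7, with a triple bond between C5 and N2, a formal positive charge on N2 and a formal negative charge on S7. S7 is the terminal atom of that chain and has one bond. The imine `C/[CH:4]=[N:9]/c1ccc(F)cc1` has its double bond between C4 and N9, and it is drawn with the methyl group and the aryl ring on opposite sides of that bond. The product `C[C@@H:4]1[C:5](C(F)F)=[N:2][S:7][N:9]1c1ccc(F)cc1` is one neutral molecule built on a five-membered ring of two carbon atoms, two nitrogen atoms and one sulfur atom. Every atom of the two molecules appears in it, and no by-product is drawn. Two bonds form: C5-C4 joins the carbon end of the nitrile sulfide to the imine carbon, and S7-N9 joins the sulfur end to the imine nitrogen. No bond breaks outright. C5-N2 drops to a double bond, the one double bond of the ring, and C4-N9 drops to a single bond. N9 ends with three single bonds, and S7 ends with two bonds. C4 is drawn as a stereocentre in the product, with one configuration given. Throughout this class two molecules become one; the two reaction energies told here are taken between the separate, relaxed molecules of the two sides, as the product side's energy less the reactant side's; the geometries, the harmonic frequencies and the energies all come from one level, B3LYP-D3(BJ)/def2-SVP in the gas phase. This step's reaction energy: -35.2 kcal/mol in electronic energy, -31.4 kcal/mol with zero-point energy; the correction is +3.8 kcal/mol. Zero-point energy is what vibrations hold even at absolute zero; two molecules end as one, so free motion has turned into further vibrations, and the product side holds more zero-point energy. Leaving the class aside and counting all 22,029 computed steps in which two molecules become one, none larger than 28 non-hydrogen atoms, the middle one of the corrections is +4.5 kcal/mol; four in five stay between +3.4 kcal/mol and +5.6 kcal/mol; for a step whose class is not counted, that gives: electronic reaction energy plus 4.5 kcal/mol, margin 1.1 kcal/mol. That margin comes from the classes counted, most of them cycloadditions, and holds less often outside them. The 69 steps counted for this class have their median correction at +3.9 kcal/mol, and four in five of the corrections lie between +3.4 kcal/mol and +4.7 kcal/mol; this step lies inside that range. The class's rule gives a further step's reaction energy with zero-point energy as its electronic reaction energy plus 3.9 kcal/mol, give or take 0.8 kcal/mol, as far as that range reaches from the median; it is the correction's spread that the margin measures: how accurate the reaction energy is at this level is another matter. On this step the coarser rule gives -30.7 kcal/mol against -31.4 kcal/mol computed: 0.7 kcal/mol apart, inside the coarser rule's margin of 1.1 kcal/mol. With the class known, -35.2 kcal/mol plus 3.9 kcal/mol comes to -31.3 kcal/mol, which leaves 0.1 kcal/mol to the computed -31.4 kcal/mol, inside the class's margin of 0.8 kcal/mol; of the two the class's rule lands nearer. With the geometries unchanged, a better level, ωB97M-V/def2-TZVP, gives this step an electronic reaction energy of -43.8 kcal/mol.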